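`C/[N:3]=[CH:9]/[CH:2]=[N+:8]=[N-:7]>>C[n:3]1[cH:9][cH:2][n:8][n:7]1`

`CCO[C:2](/[CH:9]=[N:3]/C)=[N+:8]=[N-:7]>>CCO[c:2]1[cH:9][n:3](C)[n:7][n:8]1`

The pair shown is made of two reactions of a single class: from left to right as drawn, a ring closure of an alpha-diazoimine to a 1,2,3-triazole each time.

In both the hydrogen member and the ethoxy member, the left-hand side is an open chain: a methyl group on N3, a double bond from N3 to C9, then C2, which carries the diazo unit of N8 and N7. In both members, the right-hand side is one five-membered ring. The new bond is N3-N7, and it closes that ring. N3-C9 and C2-N8 drop to single bonds, and C9-C2 rises to a double bond. No pair of atoms bonded on the left-hand side comes apart. The plus charge on N8 and the minus charge on N7 are gone on the right-hand side. The one changed group stands on C2: a hydrogen in the hydrogen member, an ethoxy group bound through its oxygen in the ethoxy member. On both sides, C2 is an end of C9-C2, one of the bonds that change, and lies two bonds from each end of N3-N7.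

A difference of 1.0 kcal/mol or less is too close to call; above that, the lower reaction energy is the more negative or less positive one; gas phase and electronic energy are common to the four reaction energies; the structures of reactants and products were optimised once, at B3LYP-D3(BJ)/def2-SVP, and both levels use them; right-hand side less left-hand side, taken between the reactant and the product, each at its lowest located minimum: that is either member's reaction energy.

For the reaction energy at B3LYP-D3(BJ)/def2-SVP the calculation returns -22.2 kcal/mol for the hydrogen member and -32.2 kcal/mol for the ethoxy member; the ethoxy member's reaction energy is the lower of the two, by 10.0 kcal/mol.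

At B3LYP-D3(BJ)/def2-TZVP, -19.9 kcal/mol is computed as the reaction energy of the hydrogen member, -28.9 kcal/mol as that of the ethoxy member; the ethoxy member's reaction energy is the lower of the two, by 9.0 kcal/mol.

Subtracting the hydrogen member's reaction energy from the ethoxy member's gives the energy of a formal exchange: the ethoxy member's reaction forwards, the hydrogen member's backwards.

On going from B3LYP-D3(BJ)/def2-SVP to B3LYP-D3(BJ)/def2-TZVP the reaction energy of the hydrogen member shifts by +2.3 kcal/mol, the one of the ethoxy member by +3.3 kcal/mol; the difference was -10.0 kcal/mol and becomes -9.0 kcal/mol: a change of 1.0 kcal/mol.

In this class, where 31 pairs of 31 reactions are counted, signs aside, the median is 2.3 kcal/mol for a reaction energy's shift and 0.3 kcal/mol for a difference's change, and 0.8 kcal/mol bounds the change in eight pairs out of ten; a lower member is named at B3LYP-D3(BJ)/def2-SVP in 23 pairs; at B3LYP-D3(BJ)/def2-TZVP that member stays lower in 23, gives way in none, and the call is too close in none; this pair was itself counted.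

For a pair of the class that was not counted, carry the difference at B3LYP-D3(BJ)/def2-SVP over unchanged; eight times out of ten the difference at B3LYP-D3(BJ)/def2-TZVP lies within 0.8 kcal/mol of that; of the 23 ranked pairs the ranking survives in 23; the 0.3 kcal/mol of a difference compares with 2.3 kcal/mol for a reaction energy on its own: at least double; whether either level is right in itself, these counts do not say.

In this pair the difference changes by 1.0 kcal/mol, outside the rule's 0.8 kcal/mol; the ethoxy member stays the lower member, at B3LYP-D3(BJ)/def2-SVP and at B3LYP-D3(BJ)/def2-TZVP.

How often such an estimate holds was counted on some computed cases of the class; for further cases it may hold less often.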